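The question is this: in the step `O=C(C(F)(F)F)[C:2]#[N+:4][S-:5].C/[N:7]=[CH:3]/CCC#N>>C[N:7]1[S:5][N:4]=[C:2](C(=O)C(F)(F)F)[C@@H:3]1CCC#N`, which bonds are new on the product side, and what margin does a further step of its class call for?

In the first partner, C2 carries a carbonyl group whose carbon also bears a trifluoromethyl group, and C2 is triple-bonded to N4. N4 bears S5, with a formal plus charge on N4 and a formal minus charge on S5. In the other partner, a methyl group sits on N7, and C3, double-bonded to N7, carries one hydrogen and a chain of two methylene groups ending in a cyano group. The step drawn here, read from left to right, is a 1,3-dipolar cycloaddition of a nitrile sulfide to an imine. This way round is one of two ways in which these two partners could add; calculation alone does not settle which way such partners take in an experiment.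

The product is one neutral molecule with a five-membered ring of C2, C3, N7, S5 and N4. Two bonds form: C2-C3 joins the carbon of the nitrile sulfide to the carbon of the imine, and S5-N7 joins the sulfur to the imine nitrogen. C3-N7 drops to a single bond. C2-N4, drawn triple in the nitrile sulfide, stands as a double bond in the product, and the formal charges on N4 and S5 are gone. C3 now has four different neighbours, namely N7, C2, its hydrogen and the chain, and the product is drawn with one defined configuration at that carbon.

Electronic energies in the gas phase are used throughout; a reaction energy is the difference between the separate, relaxed molecules of the two sides; the geometries come from B3LYP-D3(BJ)/def2-SVP and stay the same at both levels. From B3LYP-D3(BJ)/def2-SVP to ωB97M-V/def2-TZVP this step's reaction energy goes from -35.3 kcal/mol to -46.7 kcal/mol, a shift of -11.4 kcal/mol. Among the 69 steps counted for this class, the same change of level shifts the reaction energy by -5.4 kcal/mol in the median, by -6.8 kcal/mol to -4.4 kcal/mol in eight of ten; this step, not one of those counted, lies under that span. On a further step of the class, the reaction energy at ωB97M-V/def2-TZVP is estimated as the one at B3LYP-D3(BJ)/def2-SVP less 5.4 kcal/mol, give or take 1.4 kcal/mol, as far as that span reaches from the median; the margin is on the shift between the two levels alone, not on how accurate either level is. For this step the rule yields -35.3 kcal/mol less 5.4 kcal/mol, that is -40.7 kcal/mol, where ωB97M-V/def2-TZVP gives -46.7 kcal/mol; the difference, 6.0 kcal/mol, is outside the margin.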